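`C[C@H:5]1[CH:8]=[C:4](c2ccc(C#N)cc2)[CH2:1][C:7]1=[O:2]`

A: Two bonds have to break, C5-C7 and C1-C7, and both end at the carbonyl carbon C7. The step as drawn is `C[C@H:5]1[CH:8]=[C:4](c2ccc(C#N)cc2)[CH2:1][C:7]1=[O:2]>>C/[CH:5]=[CH:8]/[C:4](c1ccc(C#N)cc1)=[CH2:1].[C-:7]#[O+:2]`.

B: I count five ring atoms in the reactant: C7, C5, C8, C4 and C1.

A: Five it is. C5 bears the methyl group and a hydrogen, C4 bears the cyanophenyl ring, C8 and C4 share the ring's double bond, and C1 is the methylene between C4 and C7. O2 is the carbonyl oxygen on C7.

B: Then the two breaks cut C7 out of the ring with O2 still attached.

A: Yes. C7 and O2 leave as `[C-]#[O+]`, the five-membered ring is gone, and what stays is the diene `C=C(/C=C/C)c1ccc(C#N)cc1`. The step drawn here, read from left to right, is a cheletropic loss of carbon monoxide from a cyclic ketone to a diene.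

B: So the four remaining chain carbons have to be redrawn. C5-C8 rises to a double bond, C4-C1 rises to a double bond, and C8-C4 drops to a single bond, while in the leaving carbon monoxide C7-O2 rises to a triple bond. The cyanophenyl ring stays on C4 and the methyl group stays on C5.

A: The hydrogens stay put as well: C1 keeps two, C8 one and C5 one, so no hydrogen moves in this step.

B: Then to the calculation.

A: The level is B3LYP-D3(BJ)/def2-SVP in the gas phase and the energies are given in electronic energy, unless something else is named; a barrier is counted from the minimum at the reactant end of the path. The bond orders are of Wiberg's kind, in the IAO basis.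

B: How long are C5-C7 and C1-C7 near the start of the stretch in which they change, and how high is the energy there?

A: At 1% of the stretch of the path in which the bonds change the electronic energy at B3LYP-D3(BJ)/def2-SVP in the gas phase is 19.7 kcal/mol above the minimum at the reactant end of the path, with C5-C7 at 1.62 Å (bond order 0.88), C1-C7 at 1.55 Å (0.93).

B: Where does the transition state lie?

A: The transition state comes at 55% of the stretch of the path in which the bonds change, and judged by how far the bond changes have come, the transition state is central. The path has a single stage.

B: How high is it?

A: The calculation gives a barrier of 52.4 kcal/mol in electronic energy above the minimum at the reactant end of the path at B3LYP-D3(BJ)/def2-SVP in the gas phase. Next to it stands a barrier of 54.3 kcal/mol in electronic energy above the minimum at the reactant end of the path at ωB97M-V/def2-TZVP//B3LYP-D3(BJ)/def2-SVP in the gas phase.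

B: Now C7 again, past the saddle point. How long are C5-C7 and C1-C7 at a point beyond it, and what is the energy there?

A: At 76% of the stretch of the path in which the bonds change the electronic energy at B3LYP-D3(BJ)/def2-SVP in the gas phase is 46.0 kcal/mol above the minimum at the reactant end of the path, with C5-C7 at 2.43 Å (bond order 0.13), C1-C7 at 2.34 Å (0.17). The point at 76% of that stretch is not the path's end: its energy stands 17.1 kcal/mol above the minimum at the product end of the path. The step has a 28.9 kcal/mol reaction energy in electronic energy between the minima at the two ends of the path at B3LYP-D3(BJ)/def2-SVP in the gas phase. This step's reaction energy is better taken from ωB97M-V/def2-TZVP, which on the same geometries gives +24.0 kcal/mol.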